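`CC(C)C[C@@:4]1(C)[CH:9]=[CH:3][CH2:5][S:8]1(=O)=O>>CC(C)C/[C:4](C)=[CH:9]/[CH:3]=[CH2:5].O=[S:8]=O`

`C[C@:4]1(c2ccccc2)[CH:9]=[CH:3][CH2:5][S:8]1(=O)=O>>C/[C:4](c1ccccc1)=[CH:9]\[CH:3]=[CH2:5].O=[S:8]=O`

One class holds both reactions shown: taken from left to right as drawn, either one is a cheletropic loss of sulfur dioxide from a 3-sulfolene to a diene.

Both the isobutyl member and the phenyl member have one molecule on the left-hand side, a five-membered ring of S8, C4, C9, C3 and C5 in which S8 carries two oxygens and C9 and C3 share the ring's double bond. The right-hand side of each holds two molecules: an open-chain diene with the carbon sequence C4, C9, C3, C5, and sulfur dioxide, which contains S8. C4-S8 and C5-S8 break, so the ring is gone and S8 has no bond to carbon on the right-hand side. No new pair of atoms is bonded there. C4-C9 rises to a double bond, C3-C5 rises to a double bond, and C9-C3 drops to a single bond. The one group that is changed is the isobutyl group of the isobutyl member, which is a phenyl group in the phenyl member. On the left-hand side it sits on C4, an atom of the bond C4-S8; on the right-hand side it sits on the same atom, now an end of the diene, at the double bond C4-C9. C3 and C5 lie further off on both sides.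

What is compared throughout is the electronic reaction energy at B3LYP-D3(BJ)/def2-SVP; a difference of 1.0 kcal/mol or less is too close to call; above that, the lower reaction energy is the more negative or less positive one; structures are not part of the comparison: reactants and products are the gas-phase ones in both media; one definition serves both members: right-hand side less left-hand side, taken between the separate, relaxed molecules of the two sides. The isobutyl member's reaction energy in the gas phase amounts to 9.6 kcal/mol, the phenyl member's to 6.3 kcal/mol: the phenyl member is lower in reaction energy by 3.3 kcal/mol. In a conductor-like polarizable continuum model of toluene the isobutyl member shows a reaction energy of 10.9 kcal/mol, the phenyl member one of 7.7 kcal/mol: the phenyl member is lower in reaction energy by 3.2 kcal/mol. On paper, the phenyl member's reaction forwards and the isobutyl member's backwards add up to an exchange, whose energy is the phenyl member's reaction energy less the isobutyl member's. The isobutyl member's reaction energy shifts by +1.3 kcal/mol between the gas phase and the conductor-like model of toluene; the phenyl member's shifts by +1.4 kcal/mol; that takes the difference from -3.3 kcal/mol to -3.2 kcal/mol: a change of 0.1 kcal/mol. In this class, where 365 pairs of 285 reactions are counted, the median sizes are 1.7 kcal/mol for the shift of a reaction energy and 0.2 kcal/mol for the change of a difference; in eight pairs out of ten the change stays at 0.5 kcal/mol or less; 269 pairs can be ranked in the gas phase, and in the conductor-like model of toluene the ranking is unchanged in 262, reversed in none and lost, as too close, in 7; that count includes this pair. Looking ahead to the next pair of this class, no correction is applied: the difference in the gas phase is taken over in the conductor-like model of toluene, and eight times out of ten that misses by 0.5 kcal/mol or less; the ranking is kept in 262 of 269 ranked pairs; for a single reaction energy the median shift is 1.7 kcal/mol, two times the difference's 0.2 kcal/mol or more; agreement between the two settings is counted; the accuracy of the continuum model is a separate matter. This pair's own difference changes by 0.1 kcal/mol between the two settings, within the rule's 0.5 kcal/mol; and the phenyl member keeps the lower reaction energy from the gas phase to the conductor-like model of toluene.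

How often such an estimate holds was counted on some computed cases of the class; for further cases it may hold less often.

B3LYP-D3(BJ)/def2-SVP puts the gas-phase reaction energies too low: on the same geometries ωB97M-V/def2-TZVP gives +15.9 kcal/mol for the isobutyl member and +14.4 kcal/mol for the phenyl member.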